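What can be said from the drawn structures alone? The forecaster thought first of a loss of molecular hydrogen across a chain of four carbons. The reactant is `CC#CC=O`, with labels `O=[CH:1][C:5]#[C:4][CH3:9]`. H1 sits on the formyl carbon C1, and H9 sits on the methyl carbon C9 at the other end of the alkyne. The products are `[CH2:9]=[C:4]=[C:5]=[C:1]=O` and `[H][H]`. C1-H1 breaks, C9-H9 breaks, and H9-H1 forms. The atoms H1, C1, C5, C4, C9 and H9 close a ring of six atoms.

How high should the barrier be? The forecaster reasoned that the electrons cycling through this ring would make the path an allowed one. It reasoned that the alkyne keeps the chain straight, so that bringing the two hydrogens within reach of each other would demand bending at C5 and C4 at a heavy cost in energy. The forecaster judged the cumulated product to be a high-energy arrangement, so that the step should run against the energy. On both counts it expected a very high barrier.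

Where should the saddle point lie? The forecaster argued that a step costing this much energy should place its transition state close to the products. Both bonds from carbon to hydrogen should then be stretched a good way beyond their resting lengths. The forecaster expected C1-H1 to be somewhat shorter than C9-H9 at that point, and it reasoned that the methyl carbon would also have to rehybridise.

What has to be known to test this? The geometry comes before anything else. At the start the calculation gives a C9-H9 distance of 1.10 Å at the reactant end of the path and a C1-H1 distance of 1.12 Å. At the saddle point it gives lengths of 0.97 Å for H9-H1 and 1.57 Å for C9-H9 and 1.55 Å for C1-H1 at the transition state. The hydrogen molecule ends with an H9-H1 distance of 0.76 Å at the product end of the path. Is this a true saddle point? The calculation finds a single imaginary frequency of 1156i cm-1.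

How far has each bond gone? A convention is needed for that question: charges are IAO charges and bond orders are Wiberg bond orders in the IAO basis, at B3LYP-D3(BJ)/def2-SVP. The calculation then says that C9-H9 stands at 61% of its change in bond order at the transition state, and that C1-H1 stands at 59% of its change in bond order. For the new bond, H9-H1 stands at 52% of its change in bond order. Over all of them, on average the three forming and breaking bonds stand at 57% of their change in bond order. Do the two breaking bonds differ? By the calculation, C9-H9 and C1-H1 are about equally far along at the transition state, and along the path C9-H9 and C1-H1 change together. The measure of evenness is a synchronicity of 0.95 at the transition state, and along the path the bonds change in one stage.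

What does the carbon chain do meanwhile? The calculation gives C9-C4 with a bond order of 1.51 at the transition state, C4-C5 with a bond order of 2.19 and C5-C1 with a bond order of 1.32.

Do the two hydrogens carry different charges as they meet? The calculation starts from H9 with a charge of 0.16 e at the reactant end of the path and H1 with a charge of 0.10 e. At the saddle point it gives H9 with a charge of 0.07 e at the transition state and H1 with a charge of -0.03 e.

Now the energies, and their convention must be fixed beforehand: energies are given in electronic energy at ωB97M-V/def2-TZVP//B3LYP-D3(BJ)/def2-SVP in the gas phase, unless something else is named, and a barrier is counted from the minimum at the reactant end of the path. How much does the answer depend on the method? By the calculation, the same saddle point gives a barrier in electronic energy above the minimum at the reactant end of the path in the gas phase of 67.7 kcal/mol at B3LYP-D3(BJ)/def2-SVP, 75.7 kcal/mol at M06-2X/def2-TZVP and 74.6 kcal/mol at ωB97M-V/def2-TZVP. What does the step cost from end to end? The calculation gives a reaction energy of 39.1 kcal/mol in electronic energy between the minima at the two ends of the path at ωB97M-V/def2-TZVP//B3LYP-D3(BJ)/def2-SVP in the gas phase.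

The guesses can now be taken one at a time. On the height of the climb, the blind forecast of 80.0 kcal/mol for the barrier in electronic energy above the minimum at the reactant end of the path at ωB97M-V/def2-TZVP//B3LYP-D3(BJ)/def2-SVP in the gas phase came out 5.4 kcal/mol too high. On the methyl end, the blind forecast of 1.56 Å for C9-H9 at the transition state came out 0.01 Å too short, which counts as a hit. On the formyl end, the forecast of 1.48 Å for C1-H1 came out 0.07 Å too short, which counts as a hit. On the place of the saddle point along the path, the blind forecast that the transition state would be late does not hold: the saddle point is central.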